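Notes to self, furan plus aldehyde pair. Read the drawing. In `CO[c:9]1o[cH:8][cH:3][cH:4]1` the methoxy group sits on C9, and C8 is the ring carbon on the other side of the ring oxygen, carrying only hydrogen. In `c1cc(C[CH:7]=[O:6])co1` the aldehyde carbon C7 is double-bonded to O6 and carries a methylene group, which holds a 3-furyl ring. In `c1cncc(C[CH:7]=[O:6])c1` that ring is 3-pyridyl, and nothing else differs. The change sits one carbon away from C7: the varied ring hangs on the methylene group, and none of its atoms gains or loses a bond.

The step as drawn for the 3-furyl member: `CO[c:9]1o[cH:8][cH:3][cH:4]1.c1cc(C[CH:7]=[O:6])co1>>CO[C@@:9]12O[C@@H:8]([CH:3]=[CH:4]1)[O:6][C@@H:7]2Cc1ccoc1`. Two bonds form, C9-C7 and C8-O6. C7-O6 drops to a single bond and C4-C3 rises to a double bond.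

The forecaster pictured the aldehyde carbonyl as the acceptor. Anything that makes it a better acceptor should lower the barrier. The forecaster reasoned that the pyridyl ring would draw a little density from C7 through the methylene group. The forecaster thought that this saturated carbon would let only a weak effect through. The forecaster concluded that the two barriers would lie close together and the pyridyl member might sit very slightly lower.

The setting, unless another is named: electronic energy, ωB97M-V/def2-TZVP//B3LYP-D3(BJ)/def2-SVP, the gas phase, with a barrier measured from the separated molecules. The blind forecast that the two barriers would come out about the same does not hold: the barrier in electronic energy above the separated molecules at ωB97M-V/def2-TZVP//B3LYP-D3(BJ)/def2-SVP in the gas phase for the 3-pyridyl member, 22.9 kcal/mol, is lower than that for the 3-furyl member, 24.9 kcal/mol. On the size of the gap, the blind forecast of 0.4 kcal/mol for the gap between the two barriers in electronic energy above the separated molecules at ωB97M-V/def2-TZVP//B3LYP-D3(BJ)/def2-SVP in the gas phase came out 1.6 kcal/mol too small. Member against member, the barrier in electronic energy above the separated molecules at ωB97M-V/def2-TZVP//B3LYP-D3(BJ)/def2-SVP in the gas phase of the 3-pyridyl member lies 2.0 kcal/mol below that of the 3-furyl member.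

Now the transition states. Each member passes through an exo one, with the reacting atoms forming a ring of six. By bond order is meant the Wiberg bond order in the IAO basis, by charge the IAO charge, at B3LYP-D3(BJ)/def2-SVP. The varied ring hangs nearest C7. The next bond to ask about is C9-C7, and with it C8-O6. At the transition state of the 3-furyl member, C8-O6 is less advanced than C9-C7. C9-C7 is further along than C8-O6 at the transition state of the 3-pyridyl member. Then the remaining measures at the saddle point: the two members are about the same in the mean share of their change in bond order that the two forming bonds have made, the charge on C9, the charge on C8, the charge on C7, the charge on O6 and the synchronicity, all at the transition state. On its place along the path, the transition state is central in both members.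

At the end of the step, the reaction energy in electronic energy between the separate, relaxed molecules of the two sides at ωB97M-V/def2-TZVP//B3LYP-D3(BJ)/def2-SVP in the gas phase for the 3-furyl member, -2.3 kcal/mol, is higher than that for the 3-pyridyl member, -3.4 kcal/mol. Last comes the pair of barriers from the geometry calculation: the barrier in electronic energy above the separated molecules at B3LYP-D3(BJ)/def2-SVP in the gas phase for the 3-pyridyl member, 19.7 kcal/mol, is lower than that for the 3-furyl member, 22.4 kcal/mol.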